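Which bonds have to be made and broken, and between which labelled atoms, when the two molecules of `COC(=O)C[c:6]1[n:9][n:3][cH:11][n:2][n:8]1.CO[C:10]#[CH:4]>>COC(=O)C[C@@:6]12[N:9]=[N:3][C@@H:11]([N:2]=[N:8]1)[CH:4]=[C:10]2OC` become one?

The step drawn here, read from left to right, is a Diels-Alder reaction of an azine with an alkyne.

The bonds to make are C6-C10 and C11-C4, two new carbon-carbon single bonds. Between atoms that are already bonded on the left side, nothing is lost outright, and the other changes are changes of bond order. The left side holds two molecules. One of them, `COC(=O)Cc1nncnn1`, is a tetrazine: a six-membered ring of four nitrogen atoms and two carbon atoms, with the nitrogen atoms bonded in two adjacent pairs. The other, `C#COC`, is methoxyacetylene, an alkyne with a methoxy group at one end of its triple bond and a hydrogen at the other.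

C6 and C11 stand opposite each other in the ring. C6 carries a methylene group that leads on to a methyl ester, and C11 carries a hydrogen. C10 carries the methoxy group, and C4 carries a hydrogen. The new bonds join the ester-bearing ring carbon to the methoxy-bearing alkyne carbon, and the two hydrogen-bearing carbons to each other.

Within the ring, C6-N8, C6-N9, N2-C11 and N3-C11 each drop to a single bond, while N8-N2 and N9-N3 each rise to a double bond. C10-C4, a triple bond on the left, is a double bond on the right. The right side holds one molecule, `COC(=O)C[C@:6]12[N:9]=[N:3][C@H:11]([CH:4]=[C:10]1OC)[N:2]=[N:8]2`, a bicyclic compound with C6 and C11 as bridgeheads, linked by three two-atom bridges: N9-N3, N8-N2 and C10-C4.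

Each reaction energy is the difference between the separate, relaxed molecules of the two sides: what the product side has, less what the reactant side has; everything here is at B3LYP-D3(BJ)/def2-SVP in the gas phase, the geometries and harmonic frequencies too; throughout this class two molecules become one. This step has an electronic reaction energy of -49.1 kcal/mol; with zero-point energy it stands at -45.5 kcal/mol: a correction of +3.6 kcal/mol. The correction is a change in zero-point energy, the energy that every vibration keeps even at absolute zero: one molecule made from two has more vibrations than the two had together. Over 30,156 computed steps of every class in which two molecules become one (up to 28 non-hydrogen atoms), the corrections have +4.5 kcal/mol as their median, and four in five of them lie from +3.4 kcal/mol to +5.6 kcal/mol; for a step whose class is not counted, that gives the rule by the count of molecules: electronic reaction energy plus 4.5 kcal/mol, margin 1.1 kcal/mol. That margin comes from the classes counted, most of them cycloadditions, and holds less often outside them. In this class by itself 182 steps are counted: a median correction of +3.5 kcal/mol, with four in five from +3.0 kcal/mol to +3.9 kcal/mol; this step's own correction lies inside that range. The class's rule gives a further step's reaction energy with zero-point energy as its electronic reaction energy plus 3.5 kcal/mol, and its margin is 0.5 kcal/mol, and at least four in five of the counted corrections lie that near the median; a margin here is on the correction alone, not on the reaction energy's own accuracy. For this step the count of molecules alone leads to -44.6 kcal/mol, the calculation to -45.5 kcal/mol: a gap of 0.9 kcal/mol, inside the count's margin of 1.1 kcal/mol. With the class known, -49.1 kcal/mol plus 3.5 kcal/mol comes to -45.6 kcal/mol, which leaves 0.1 kcal/mol to the computed -45.5 kcal/mol, inside the class's margin of 0.5 kcal/mol; of the two the class's rule lands nearer.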